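Student: How high is the barrier for this step, and how far does the number differ from one level of theory to another?

Tutor: Take the reactant as drawn, `C[N:3]1[C:2](=[O:7])[C:1](=[O:4])[C:6](C(F)(F)F)=[C:8]1C(F)(F)F`, and go round its five-membered ring. N3 carries a methyl group. Next to it stands C2, a carbonyl carbon with O7, and next to that stands C1, a second carbonyl carbon with O4. C6 and C8 each carry a trifluoromethyl group and share the ring's carbon-carbon double bond, and C8 closes the ring back to N3.

Now set the two sides next to each other: `C[N:3]1[C:2](=[O:7])[C:1](=[O:4])[C:6](C(F)(F)F)=[C:8]1C(F)(F)F>>C/[N:3]=[C:8](\C(F)(F)F)[C:6](C(F)(F)F)=[C:1]=[O:4].[C-:2]#[O+:7]`. As drawn, from left to right, this step is a loss of carbon monoxide from a pyrrole-2,3-dione to an imidoylketene. Read the bonds off the drawing. N3-C2 breaks and C2-C1 breaks, and C2 leaves with O7 as carbon monoxide. In the open chain that remains, N3-C8 rises to a double bond, C1-C6 rises to a double bond, and C6-C8 drops to a single bond; in the carbon monoxide, C2-O7 rises to a triple bond. The methyl group stays on N3, and the trifluoromethyl groups stay on C8 and C6.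

That brings us to your question, which has two parts. How high is the saddle point between these two sides, and how do the two sides themselves stand to each other? And what do other levels give for the very same structures?

The saddle point and the minima on both sides were optimised at B3LYP-D3(BJ)/def2-SVP, and every other level here is a single point on those geometries. What follows is electronic energy at B3LYP-D3(BJ)/def2-SVP in the gas phase, with each barrier counted from the reactant at its lowest located minimum, wherever nothing else is named. The calculation finds a barrier that comes to 47.1 kcal/mol above the reactant at its lowest located minimum, in electronic energy at B3LYP-D3(BJ)/def2-SVP in the gas phase. For the step as a whole, the computed result is a reaction energy that comes to 36.8 kcal/mol between the separate, relaxed molecules of the two sides, in electronic energy at B3LYP-D3(BJ)/def2-SVP in the gas phase.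

Now the other levels, one at a time. Begin with ωB97X-D/def2-SVP, whose name carries the basis set of the geometry's own level. Its single points on those geometries yield a barrier that comes to 53.3 kcal/mol above the reactant at its lowest located minimum, in electronic energy at ωB97X-D/def2-SVP//B3LYP-D3(BJ)/def2-SVP in the gas phase. The two sides come out with a reaction energy that comes to 39.4 kcal/mol between the separate, relaxed molecules of the two sides, in electronic energy at ωB97X-D/def2-SVP//B3LYP-D3(BJ)/def2-SVP in the gas phase. From B3LYP-D3(BJ)/def2-SVP to ωB97X-D/def2-SVP//B3LYP-D3(BJ)/def2-SVP the barrier, counted from the reactant at its lowest located minimum, rises by 6.2 kcal/mol; both barriers are in electronic energy in the gas phase.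

Next take PBE0-D3(BJ)/def2-TZVP, where both parts of the name differ. Single points on the same geometries show a barrier that comes to 49.7 kcal/mol above the reactant at its lowest located minimum, in electronic energy at PBE0-D3(BJ)/def2-TZVP//B3LYP-D3(BJ)/def2-SVP in the gas phase. For the two sides, the computed figure is a reaction energy that comes to 37.1 kcal/mol between the separate, relaxed molecules of the two sides, in electronic energy at PBE0-D3(BJ)/def2-TZVP//B3LYP-D3(BJ)/def2-SVP in the gas phase. From B3LYP-D3(BJ)/def2-SVP to PBE0-D3(BJ)/def2-TZVP//B3LYP-D3(BJ)/def2-SVP the barrier, counted from the reactant at its lowest located minimum, rises by 2.6 kcal/mol; both barriers are in electronic energy in the gas phase.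

What remains is M06-2X/6-31G(d), whose basis set has a name from another family. On those same geometries, the single points yield a barrier that comes to 45.2 kcal/mol above the reactant at its lowest located minimum, in electronic energy at M06-2X/6-31G(d)//B3LYP-D3(BJ)/def2-SVP in the gas phase. The two sides stand at a reaction energy that comes to 31.9 kcal/mol between the separate, relaxed molecules of the two sides, in electronic energy at M06-2X/6-31G(d)//B3LYP-D3(BJ)/def2-SVP in the gas phase. From B3LYP-D3(BJ)/def2-SVP to M06-2X/6-31G(d)//B3LYP-D3(BJ)/def2-SVP the barrier, counted from the reactant at its lowest located minimum, falls by 1.9 kcal/mol; both barriers are in electronic energy in the gas phase. Outside that comparison, ωB97M-V/def2-TZVP, which benchmarks usually find more accurate, gives this step a barrier of 43.4 kcal/mol and a reaction energy of +26.2 kcal/mol on the same geometries.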